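`C[CH:8](C)[C:4](=O)[C@H:5](C)[CH:6]=O`

The question is how high the barrier of this one step lies, and how far that number differs from level to level on the same set of structures. C4 is a ketone carbon with two carbon neighbours. One is C8, the central carbon of an isopropyl group. The other is C5, which bears a methyl group, one hydrogen and the aldehyde carbon C6. C5 is drawn as a stereocentre. The reaction as drawn is `C[CH:8](C)[C:4](=O)[C@H:5](C)[CH:6]=O>>C[CH:5]=[C:4]=O.C[CH:8](C)[CH:6]=O`. The isopropyl group leaves C4 for C6: C8-C6 forms, and C8-C4 and C5-C6 break. C5-C4 rises to a double bond, which gives a ketene that keeps the methyl group and the hydrogen on C5. The second product is an aldehyde that carries the isopropyl group on C6. At the saddle point the reacting atoms C4, C5, C6 and C8 form a ring of four atoms.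

The saddle point and the minima on both sides were optimised at B3LYP-D3(BJ)/def2-SVP, and the two other levels are single points on those structures. How high is the barrier at the level of the optimisation, and what is the reaction energy? What do the two other levels give for each, and by how much does the barrier differ from the first value?

The level is B3LYP-D3(BJ)/def2-SVP in the gas phase and the energies are given in electronic energy, unless something else is named; a barrier is counted from the minimum at the reactant end of the path. For the path from the ketone to the ketene and the aldehyde, the calculation gives an 84.6 kcal/mol barrier in electronic energy above the minimum at the reactant end of the path at B3LYP-D3(BJ)/def2-SVP in the gas phase. The step as a whole has a reaction energy of 21.9 kcal/mol in electronic energy between the minima at the two ends of the path at B3LYP-D3(BJ)/def2-SVP in the gas phase.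

Now the single points, taken one functional after another. The saddle point here comes out with an 85.9 kcal/mol barrier in electronic energy above the minimum at the reactant end of the path at M06-2X/def2-TZVP//B3LYP-D3(BJ)/def2-SVP in the gas phase. The same step has a reaction energy of 22.9 kcal/mol in electronic energy between the minima at the two ends of the path at M06-2X/def2-TZVP//B3LYP-D3(BJ)/def2-SVP in the gas phase. Going from B3LYP-D3(BJ)/def2-SVP to M06-2X/def2-TZVP//B3LYP-D3(BJ)/def2-SVP, in electronic energy in the gas phase, raises the barrier, counted from the minimum at the reactant end of the path, by 1.3 kcal/mol.

The remaining level gives an 86.9 kcal/mol barrier in electronic energy above the minimum at the reactant end of the path at ωB97M-V/def2-TZVP//B3LYP-D3(BJ)/def2-SVP in the gas phase. For the step as a whole it gives a reaction energy of 23.4 kcal/mol in electronic energy between the minima at the two ends of the path at ωB97M-V/def2-TZVP//B3LYP-D3(BJ)/def2-SVP in the gas phase. Going from B3LYP-D3(BJ)/def2-SVP to ωB97M-V/def2-TZVP//B3LYP-D3(BJ)/def2-SVP, in electronic energy in the gas phase, raises the barrier, counted from the minimum at the reactant end of the path, by 2.3 kcal/mol.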